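`C#C[CH-:9][NH+:8]=[CH2:4].C[CH3:7]`

The forecaster thought of an ene-like group transfer on seeing the two structures. I retell its line before I look at anything computed. The forecaster reasoned that a saturated alkane should be a poor hydrogen donor. It reasoned that the carbon-hydrogen bond of the alkane would be strong and nonpolar. It argued that the alkane would have no pi bond to feed electrons into the new carbon-carbon bond. The forecaster thought the alkynyl group on C9 would spread out the negative charge there, and it reasoned that C9 would then be a less eager acceptor for the hydrogen. The climb was therefore expected to stand above that of an ordinary ene reaction or cycloaddition.

On the geometry, the forecaster reasoned that the new carbon-carbon bond should still be long at the saddle point. It expected the breaking carbon-hydrogen bond to be stretched considerably, since the hydrogen would have to travel across to the other carbon. The forecaster judged that the driving force should keep the saddle point from being late, and it reasoned that the inert alkane would demand much reorganisation. It concluded that the transition state would be central.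

Now I set up the problem myself, from the drawing alone. The names come before anything else: partner A is `C#C[CH-:9][NH+:8]=[CH2:4]`, which bears C4, N8 and C9, and partner B is `C[CH3:7]`, which bears H7 and C7. I write the whole step with labels: `C#C[CH-:9][NH+:8]=[CH2:4].C[CH3:7]>>C#C[CH2:9][NH:8][CH2:4][CH2:7]C`. I read it atom by atom. C9 carries the formal negative charge. N8 carries the formal positive charge and is drawn with a double bond to C4. The ethynyl group sits on C9. On the other molecule, C7 bears H7 and a methyl group. What has to happen? C4-C7 forms. C9-H7 forms. C7-H7 breaks. The product is `C#C[CH2:9][NH:8][CH2:4][CH2:7]C`, a neutral amine with a propyl chain on one side of N8 and a propargyl group on the other. I commit to that bookkeeping and move on.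

How does the path look as a whole? In the calculation the path runs in one stage. There is one saddle point to inspect, and I go to its geometry.

I take the carbon-carbon contact. The optimised saddle point has C4-C7 at 2.41 Å at the transition state. For that distance, the forecast of 2.15 Å for C4-C7 came out 0.26 Å too short. For reference I note where this bond ends up, which is C4-C7 at 1.54 Å at the product end of the path.

Next, the hydrogen. It starts on C7, with C7-H7 at 1.10 Å at the reactant end of the path. At the top I find C7-H7 at 1.46 Å at the transition state. The forecast of 1.40 Å for C7-H7 came out 0.06 Å too short, which counts as a hit. On its other side the hydrogen sees C9, and the same structure shows C9-H7 at 1.38 Å.

Lengths are one measure. I want bond orders too, and I fix the convention: charges are IAO charges and bond orders are Wiberg bond orders in the IAO basis, at B3LYP-D3(BJ)/def2-SVP. The three changing bonds then read as C9-H7 with a bond order of 0.49 at the transition state, C4-C7 with a bond order of 0.38 and C7-H7 with a bond order of 0.44. The link from the nitrogen to C4 appears as C4-N8 with a bond order of 1.37.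

Now the energy. I state the convention once: what follows is electronic energy at ωB97M-V/def2-TZVP on geometries from B3LYP-D3(BJ)/def2-SVP in the gas phase wherever nothing else is named, with each barrier counted from the separated molecules. How high is the climb? The computed answer is a 42.0 kcal/mol barrier in electronic energy above the separated molecules at ωB97M-V/def2-TZVP//B3LYP-D3(BJ)/def2-SVP in the gas phase. Set against that height, the blind forecast of 40.0 kcal/mol for the barrier in electronic energy above the separated molecules at ωB97M-V/def2-TZVP//B3LYP-D3(BJ)/def2-SVP in the gas phase came out 2.0 kcal/mol too low, which counts as a hit.

One question is left. Where along the way does the saddle point sit? I go bond by bond: C9-H7 stands at 53% of its change in bond order at the transition state, and C4-C7 stands at 38% of its change in bond order. For the bond that is given up, C7-H7 stands at 54% of its change in bond order. Across the set, the three forming and breaking bonds have made 49% of their change in bond order on average. As to the position, the blind forecast that the transition state would be central holds: this is a central transition state.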